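Note to self, one step to keep: `c1ccc([C:1]2=[CH:6][C:5](=[O:3])[C:10](=[O:7])[O:2]2)c(-c2ccncc2)c1>>c1ccc([C:1]([CH:6]=[C:5]=[O:3])=[O:2])c(-c2ccncc2)c1.[C-:10]#[O+:7]`.

The forecaster thought C10-C5 looked like the weak spot of the ring, a single bond between two carbonyl carbons that should already be long.

The step drawn here, read from left to right, is a loss of carbon monoxide from a furan-2,3-dione to an alpha-oxoketene.

Reading the drawing first. The ring of `[O:3]=[C:5]1[CH:6]=[C:1](c2ccccc2-c2ccncc2)[O:2][C:10]1=[O:7]` has five atoms: O2, C1, C6, C5 and C10. C5 carries O3 and C10 carries O7, so the two carbonyl groups are neighbours. C1 carries a benzene ring, and the next carbon of that benzene ring carries a pyridine ring. Two bonds break, O2-C10 and C10-C5, and both of them end at C10. C10 leaves with O7 as `[C-]#[O+]`. What stays behind is `[O:3]=[C:5]=[CH:6][C:1](=[O:2])c1ccccc1-c1ccncc1`. In it C5-C6 rises to a double bond, C6-C1 drops to a single bond and O2-C1 rises to a double bond, so O2 is now a carbonyl oxygen on C1; in the carbon monoxide C10-O7 rises to a triple bond.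

Back to the forecast. The forecaster reasoned that breaking C10-C5 would directly give the ketene, and that this bond should stretch the further of the two. The forecaster argued that O2-C10 would keep partial ester character. It expected the lone pair on O2 to donate into the departing carbonyl, and it concluded that O2-C10 should stretch only moderately. The forecaster assumed that this ring should come apart on gentle heating, and it inferred its barrier from that. The forecaster judged that one long bond and one less stretched bond should mean a central transition state, between early and late.

Now the calculation. The level is ωB97M-V/def2-TZVP//B3LYP-D3(BJ)/def2-SVP in the gas phase and the energies are given in electronic energy, unless something else is named; a barrier is counted from the reactant at its lowest located minimum. The climb comes out as a barrier in electronic energy above the reactant at its lowest located minimum at ωB97M-V/def2-TZVP//B3LYP-D3(BJ)/def2-SVP in the gas phase that comes to 28.0 kcal/mol. The blind forecast of 28.0 kcal/mol for the barrier in electronic energy above the reactant at its lowest located minimum at ωB97M-V/def2-TZVP//B3LYP-D3(BJ)/def2-SVP in the gas phase is exactly the calculated value and counts as a hit. Across the whole step there is a reaction energy of 13.3 kcal/mol in electronic energy between the separate, relaxed molecules of the two sides at ωB97M-V/def2-TZVP//B3LYP-D3(BJ)/def2-SVP in the gas phase.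

On to the geometry. Take O2-C10: the optimised structures show an O2-C10 distance of 1.39 Å at the reactant end of the path and an O2-C10 distance of 2.07 Å at the transition state. The forecast of 1.72 Å for O2-C10 is 0.35 Å shorter than the calculated value. The partner bond in the ring has a C10-C5 distance of 1.56 Å at the reactant end of the path and a C10-C5 distance of 2.07 Å at the transition state. The forecast of 2.05 Å for C10-C5 is 0.02 Å shorter than the calculated value and counts as a hit. The guess that C10-C5 would stretch the further of the two does not hold: O2-C10 starts shorter and stretches further.

How far have the bonds come at the saddle point? By bond order is meant the Wiberg bond order in the IAO basis, by charge the IAO charge, at B3LYP-D3(BJ)/def2-SVP. The bond order of O2-C10 at the transition state, 0.25, is smaller than that of C10-C5, 0.37. Around the ring the saddle point has an O2-C1 bond order of 1.57 at the transition state, a C5-C6 bond order of 1.44 and a C6-C1 bond order of 1.21. The two carbonyl groups carry a C10-O7 bond order of 2.39 and an O3-C5 bond order of 1.95.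

Charges next. The departing carbon has a charge of 0.47 e on C10 at the reactant end of the path and a charge of 0.27 e on C10 at the transition state. The ring oxygen has a charge of -0.31 e on O2 at the reactant end of the path and a charge of -0.40 e on O2 at the transition state. The carbon that stays in the ketene has a charge of 0.29 e on C5 at the reactant end of the path and a charge of 0.42 e on C5 at the transition state.

Now the progress of the two breaking bonds. O2-C10 has made 76% of its change in bond order, and C10-C5 has made 58% of its change in bond order. On average the two breaking bonds stand at 67% of their change in bond order, with a synchronicity of 0.87 at the transition state. Along the path O2-C10 changes before C10-C5, and along the path the bonds change in one stage.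

That leaves the position of the saddle point on the path. The blind forecast that the transition state would be central does not hold: the transition state is late.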